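Which bonds are new and which change in the step `CC/[C:6](=[N:8]\C)[C:9](C)=[N+:5]=[N-:3]>>CC[c:6]1[n:8](C)[n:3][n:5][c:9]1C`? The step drawn here, read from left to right, is a ring closure of an alpha-diazoimine to a 1,2,3-triazole. An ethyl group sits on C6, and C6 is doubly bonded to N8, the imine nitrogen, which carries a methyl group. C6 is singly bonded to C9, which carries another methyl group and is doubly bonded to N5 of the diazo group. N5 bears a formal positive charge and is doubly bonded to the terminal nitrogen N3, which bears a formal negative charge. The reactant is an open chain. The product is a triazole with a five-membered ring, and it carries no formal charge. The one new bond is N8-N3, which closes the ring between the imine nitrogen and the diazo terminus. No pair of atoms bonded in the reactant comes apart. N8-C6 and C9-N5 each drop to a single bond, and C6-C9 gains double-bond character. Each reaction energy is taken between the reactant and the product, each at its lowest located minimum; electronic energies in the gas phase are used throughout; both levels are run on one set of geometries, from B3LYP-D3(BJ)/def2-SVP. The reaction energy of this step is -26.0 kcal/mol at B3LYP-D3(BJ)/def2-SVP, -31.0 kcal/mol at ωB97M-V/def2-TZVP; that is a shift of -5.0 kcal/mol. Among the 92 steps counted for this class, the shift has its median at -4.5 kcal/mol; -5.7 kcal/mol to -3.9 kcal/mol holds eight of ten; this step is among those counted and lies inside that span. Given a further step of the class, the class's rule gives its reaction energy at ωB97M-V/def2-TZVP as the one at B3LYP-D3(BJ)/def2-SVP less 4.5 kcal/mol, give or take 1.2 kcal/mol (how far the span above reaches from its median); the margin tells how well the one level can stand in for the other in this class, not how accurate either is. This step by the rule: -26.0 kcal/mol less 4.5 kcal/mol comes to -30.5 kcal/mol; at ωB97M-V/def2-TZVP the calculation gives -31.0 kcal/mol; 0.5 kcal/mol apart, inside the margin.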